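Let's put the step on the board: `Fc1ccccc1[C:9]([CH:6]=[C:10]=[O:4])=[O:1].CO[C:7]#[CH:2]>>CO[c:7]1[o:1][c:9](-c2ccccc2F)[cH:6][c:10](=[O:4])[cH:2]1`. In the first molecule C9 carries the fluorinated phenyl ring and the carbonyl oxygen O1. C9 is joined to C6, which bears one hydrogen and is double-bonded to the ketene carbon C10, and C10 carries O4. In the second molecule C7 carries the methoxy group and C2 carries a hydrogen. We have two bonds to draw, O1-C7 and C10-C2. The product ring holds six atoms.

The step drawn here, read from left to right, is a [4+2] cycloaddition of an alpha-oxoketene with an alkyne to a 4H-pyran-4-one.

What would we expect from these structures alone? The forecaster reasoned that the ketene carbon C10 would be the natural site of attack. It expected the methoxy group to make C2 the nucleophilic end of the triple bond. C7 should then carry cation-like character, and O1 should close onto it with little further resistance. The forecaster judged that the donor on the alkyne and the acceptor character of the ketene would match well. For the reaction energy it expected a strong release, with a cumulated ketene double bond and an alkyne pi bond traded for two sigma bonds in a conjugated ring.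

Now we turn to the climb itself. Unless something else is named, an energy here is an electronic energy at ωB97M-V/def2-TZVP on geometries from B3LYP-D3(BJ)/def2-SVP in the gas phase, and a barrier is counted from the separated molecules. The calculation arrives at a barrier of 10.7 kcal/mol in electronic energy above the separated molecules at ωB97M-V/def2-TZVP//B3LYP-D3(BJ)/def2-SVP in the gas phase. The blind forecast of 12.0 kcal/mol for the barrier in electronic energy above the separated molecules at ωB97M-V/def2-TZVP//B3LYP-D3(BJ)/def2-SVP in the gas phase came out 1.3 kcal/mol too high, which counts as a hit.

Let's go through the kinds of energy, one at a time. Zero-point energy is the vibrational energy that a molecule keeps even at absolute zero. Including that term brings us to a barrier of 11.5 kcal/mol in electronic energy with zero-point energy above the separated molecules at ωB97M-V/def2-TZVP//B3LYP-D3(BJ)/def2-SVP in the gas phase. Enthalpy is the next entry, with a barrier of 11.1 kcal/mol in enthalpy above the separated molecules at ωB97M-V/def2-TZVP//B3LYP-D3(BJ)/def2-SVP in the gas phase. The free energy opens a new line on the board, and we write a barrier of 23.8 kcal/mol in free energy (harmonic, 1 atm) above the separated molecules at ωB97M-V/def2-TZVP//B3LYP-D3(BJ)/def2-SVP in the gas phase. The low modes get their own treatment in a barrier of 24.6 kcal/mol in free energy (low modes after Grimme, 1 atm) above the separated molecules at ωB97M-V/def2-TZVP//B3LYP-D3(BJ)/def2-SVP in the gas phase. The standard state is the last thing we vary, and there we have a barrier of 22.0 kcal/mol in free energy (harmonic, 1 M) above the separated molecules at ωB97M-V/def2-TZVP//B3LYP-D3(BJ)/def2-SVP in the gas phase. Its partner entry is a barrier of 22.7 kcal/mol in free energy (low modes after Grimme, 1 M) above the separated molecules at ωB97M-V/def2-TZVP//B3LYP-D3(BJ)/def2-SVP in the gas phase.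

Where does the count begin? Our other starting point is the complex at the reactant end of the path. From there we write a barrier of 15.1 kcal/mol in electronic energy above the complex of the two partners at ωB97M-V/def2-TZVP//B3LYP-D3(BJ)/def2-SVP in the gas phase. The free-energy entry on that line is a barrier of 18.3 kcal/mol in free energy (harmonic, 1 atm) above the complex of the two partners at ωB97M-V/def2-TZVP//B3LYP-D3(BJ)/def2-SVP in the gas phase.

Now we look at where the step leads. The path ends with a reaction energy of -63.4 kcal/mol in electronic energy between the minima at the two ends of the path at ωB97M-V/def2-TZVP//B3LYP-D3(BJ)/def2-SVP in the gas phase. The geometry level has a reaction energy of -66.8 kcal/mol in electronic energy between the minima at the two ends of the path at B3LYP-D3(BJ)/def2-SVP in the gas phase. The relaxed molecules give a reaction energy of -70.0 kcal/mol in electronic energy between the separate, relaxed molecules of the two sides at ωB97M-V/def2-TZVP//B3LYP-D3(BJ)/def2-SVP in the gas phase. The blind forecast of -55.0 kcal/mol for the reaction energy in electronic energy between the separate, relaxed molecules of the two sides at ωB97M-V/def2-TZVP//B3LYP-D3(BJ)/def2-SVP in the gas phase came out 15.0 kcal/mol too high.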